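Which bonds have to be made and broken in `C=[C:8]([C:5](N)=[O:4])[C:1](=C)N>>C=[C:8]=[C:5](N)[O:4][C:1](=C)N`? The bond to be made is C1-O4, and the bond to be broken is C8-C1. What is called its class here: steps of two public data sets, computed anew, whose bonds form, break and change in order between the same elements and in the same pattern as this one's.

What is the reactant? It is an open-chain diene that also carries a primary amide. The two carbon-carbon double bonds each end in a methylene group, and C8-C1 is the single bond that links them. C8 bears one of these methylene ends and the amide carbon C5. C1 bears the other methylene end and an amino group. C5 bears a second amino group and the carbonyl oxygen O4. None of the three carbons C1, C5 and C8 bears a hydrogen.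

What moves in this step? C1 leaves C8 and attaches to O4, and it keeps its amino group and its methylene end. No hydrogen changes its place, and both amino groups stay on the carbons that bear them in the reactant.

What happens to the bonds between the other reacting atoms? C5-O4 drops to a single bond, and C5-C8 rises to a double bond.

Does a ring appear anywhere? Neither drawn molecule holds one. At the saddle point, the reacting atoms C1, C8, C5 and O4 form a ring of four atoms.

What is new in the product? It is an open-chain allene, with C8 now in two double bonds, one to its methylene carbon and one to C5. O4 now bridges C5 and C1, so C5 bears an amino group and an oxygen, and C1 bears that same oxygen, an amino group and a methylene end.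

On geometries from B3LYP-D3(BJ)/def2-SVP throughout: electronic energies in the gas phase, with barriers from the minimum at the reactant end of the path.

The barrier of this step: 87.7 kcal/mol at B3LYP/def2-SVP; 88.4 kcal/mol at B3LYP-D3(BJ)/def2-SVP; the move, +0.7 kcal/mol. In its class, 241 steps computed alike, the same change comes to +0.3 kcal/mol in the median and to between -0.4 kcal/mol and +0.7 kcal/mol in eight of ten: this step lies at the upper edge of that span. A small median move, +0.3 kcal/mol: what counts on a next step of this class computed alike is the allowance, 0.7 kcal/mol around the barrier at B3LYP/def2-SVP with the median added: it held in eight of ten or more of these steps. For this step too the sum came within the allowance: 88.0 kcal/mol, 0.4 kcal/mol from its barrier at B3LYP-D3(BJ)/def2-SVP; with nothing added the two barriers lie 0.7 kcal/mol apart; this step is itself among the 241 steps counted.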